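Read from left to right, `C[C:9]1=[C:8](c2cccc(Cl)c2)[C@H:3]2CC[C@@H:5]1[C:1]2=[O:6]>>C[C:9]1=[CH:5]CC[CH:3]=[C:8]1c1cccc(Cl)c1.[C-:1]#[O+:6]` asks for two bonds to break, C3-C1 and C5-C1, for a second bond each in C3-C8 and C9-C5, and for a third bond in C1-O6.

As drawn, from left to right, this step is a cheletropic loss of carbon monoxide from a cyclic ketone to a diene.

What is the starting molecule? Its six-membered carbon ring runs through C3, C8, C9, C5 and two methylene carbons. C1 spans this ring as a one-atom bridge from C3 to C5 and carries O6 by a double bond. The ring's one double bond lies between C8 and C9.

What stands at the reacting atoms? C3 and C5 are the two bridgeheads and the two stereocentres of the drawing. Each bears one hydrogen and is bonded to C1, to a methylene carbon and to one carbon of the double bond. The neighbour of C3 is C8, which bears a phenyl ring with chlorine at a meta position. The neighbour of C5 is C9, which bears a methyl group. C1 has no substituent beyond O6, C3 and C5.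

What changes along the ring? C3-C1 and C5-C1 break, and the bridge is lost. C3-C8 rises to a double bond, C9-C5 rises to a double bond, and C8-C9 drops to a single bond.

What is new in the products? The six-membered ring now holds two double bonds joined through C8-C9, and it has no stereocentre. C1 and O6 form a separate molecule, carbon monoxide, drawn with a triple bond, a formal negative charge on C1 and a formal positive charge on O6.

Both barriers count from the reactant at its lowest located minimum, at B3LYP-D3(BJ)/def2-SVP in the gas phase, with geometries and harmonic frequencies of that level; in this class one molecule passes through the saddle point.

The energy that vibrations keep at absolute zero, the zero-point energy, differs between starting point and saddle point: that difference is added.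

In electronic energy 36.5 kcal/mol, with zero-point energy 33.9 kcal/mol: this reaction's correction comes to -2.6 kcal/mol.

In the 383 reactions counted for this class the median correction is -2.5 kcal/mol, four in five from -2.8 kcal/mol to -2.3 kcal/mol.

What to try on a further reaction of the class: take off 2.5 kcal/mol, allow a margin of 0.3 kcal/mol; at least four cases in five stayed inside that.

36.5 kcal/mol less 2.5 kcal/mol leaves 34.0 kcal/mol; computed: 33.9 kcal/mol; the gap, 0.1 kcal/mol, lies inside the margin.

How often such an estimate holds was counted on some computed cases of the class; for further cases it may hold less often.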